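`CCC[C:3]#[N+:5][S-:8].CO[CH:7]=[CH2:4]>>CCC[C:3]1=[N:5][S:8][C@@H:7](OC)[CH2:4]1`

`Fc1ccccc1[C:3]#[N+:5][S-:8].CO[CH:7]=[CH2:4]>>CO[C@@H:7]1[S:8][N:5]=[C:3](c2ccccc2F)[CH2:4]1`

The two reactions drawn here belong to one class: read from left to right, each is a 1,3-dipolar cycloaddition of a nitrile sulfide to an alkene.

The single change between the two drawings lies on C3: the propyl member carries a straight chain of three carbons there, and the 2-fluorophenyl member carries a benzene ring with a fluorine on the ring carbon next to the point of attachment. C3 is itself a reacting atom, so the varied group stands directly on an atom that gains a bond. In each member the dipole is the linear chain C3, N5, S8, drawn with a triple bond between C3 and N5, a positive formal charge on N5 and a negative formal charge on S8. The partner is the same in both: an alkene with a methylene end at C4 and a methoxy group on C7. Two bonds form, C3-C4 and S8-C7, and no bond is drawn as broken. C3-N5 is drawn triple on the left and double on the right, and C4-C7 drops to a single bond. Each product is a five-membered ring containing adjacent sulfur and nitrogen atoms. In that ring, C3 retains the varied group and C7 the methoxy group, while C4 is a methylene carbon.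

At 1.0 kcal/mol or less a gap counts as too close to call; a barrier means, for both members, the height above the separated molecules; electronic energy and the level B3LYP-D3(BJ)/def2-SVP apply to every barrier here; each structure is the one optimised in the gas phase, with the solvent model added by a single-point calculation.

In the gas phase the barrier is 3.2 kcal/mol for the propyl member and 4.4 kcal/mol for the 2-fluorophenyl member; the gap is 1.2 kcal/mol, and the lower barrier is the propyl member's.

The propyl member comes to a barrier of 5.7 kcal/mol in a conductor-like polarizable continuum model of acetonitrile, the 2-fluorophenyl member to one of 5.6 kcal/mol: the two lie 0.1 kcal/mol apart, too close to call.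

From the gas phase to the conductor-like model of acetonitrile the propyl member's barrier moves by +2.5 kcal/mol and the 2-fluorophenyl member's by +1.2 kcal/mol; with its sign, as the 2-fluorophenyl member's barrier less the propyl member's, the gap reads +1.2 kcal/mol and then -0.1 kcal/mol: a move of 1.3 kcal/mol.

With 522 pairs of 364 reactions of this class counted, by size, the median move is 2.9 kcal/mol for a barrier and 0.6 kcal/mol for a gap, and eight gaps of ten move by 1.2 kcal/mol or less; 284 of the pairs have a gap that is called in the gas phase: in the conductor-like model of acetonitrile the order is kept in 235 of these, turned round in 1 and too close to call in 48; this pair is one of those counted.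

For a further pair of this class, take the gap in the gas phase as the estimate of the gap in the conductor-like model of acetonitrile, usually to within 1.2 kcal/mol; against a gap's 0.6 kcal/mol, a barrier's own median move is 2.9 kcal/mol: twice as much or more; what is counted is what the change of medium does to a pair's gap, not the error of the continuum model.

The gap of this pair moves by 1.3 kcal/mol, which lies beyond the 1.2 kcal/mol that covers eight cases of ten; the order of the two is called in the gas phase and too close to call in the conductor-like model of acetonitrile.

How often such an estimate holds was counted on some computed cases of the class; for further cases it may hold less often.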